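Which end of one molecule bonds to which end of the other here, and how high is the barrier each way?

Start with the drawings. One molecule is `CC[C:8]#[N+:1][CH2-:9]`: C8 carries an ethyl group and is joined to N1, and N1 is joined to C9, a bare methylene end. The other is `C[C:6](C)=[CH:4]C(F)(F)F`: C6 carries two methyl groups, and its double bond runs to C4, which carries one hydrogen and the trifluoromethyl group.

Each molecule offers two carbons, so two pairings are open. In the methyl-bearing carbon at substituted carbon path, C8-C6 and C9-C4 form, giving `CC[C:8]1=[N:1][CH2:9][C@@H:4](C(F)(F)F)[C:6]1(C)C`. Here C6 meets C8, the carbon with the ethyl group. In the methyl-bearing carbon at unsubstituted carbon path, C8-C4 and C9-C6 form, giving `CC[C:8]1=[N:1][CH2:9][C:6](C)(C)[C@H:4]1C(F)(F)F`. Here C6 meets the methylene end C9. Each product holds a five-membered ring, and in both C4-C6 drops to a single bond and C8-N1 drops from a triple to a double bond.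

What might one guess from the structures alone? The forecaster reasoned that the pull of the trifluoromethyl group would pair C8 with C6 and C9 with C4. It thought that the two methyl groups on C6 would blunt this bias. It reasoned that the bond to C8 would be the short one and the bond to C9 the long one. That short bond should suffer at C6, with two methyl groups beside the ethyl group on C8. A long bond from C6 to the bare C9 should matter little, and C4 should take the short bond to C8. The forecaster expected that the methyl-bearing carbon at unsubstituted carbon path would have the lower barrier.

Unless the sentence names something else, read every energy as electronic energy at ωB97M-V/def2-TZVP on geometries from B3LYP-D3(BJ)/def2-SVP in the gas phase and every barrier as measured from the separated molecules. On the two barriers, the blind forecast that the methyl-bearing carbon at unsubstituted carbon path would have the lower barrier does not hold: the barrier in electronic energy above the separated molecules at ωB97M-V/def2-TZVP//B3LYP-D3(BJ)/def2-SVP in the gas phase on the methyl-bearing carbon at unsubstituted carbon path, 4.5 kcal/mol, and that on the methyl-bearing carbon at substituted carbon path, 3.6 kcal/mol, are about the same.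

In the calculation, the barrier in electronic energy above the separated molecules at ωB97M-V/def2-TZVP//B3LYP-D3(BJ)/def2-SVP in the gas phase of the methyl-bearing carbon at substituted carbon path and that of the methyl-bearing carbon at unsubstituted carbon path lie 0.9 kcal/mol apart, which counts as about the same. The methyl-bearing carbon at substituted carbon path and the methyl-bearing carbon at unsubstituted carbon path lie too close to name a winner.

Now look at the saddle points themselves. The charges are IAO charges and the bond orders are of Wiberg's kind, in the IAO basis, at B3LYP-D3(BJ)/def2-SVP. The transition state is early in both paths.

Take the two new bonds of each path in turn. C9-C4 at the transition state of the methyl-bearing carbon at substituted carbon path, 2.61 Å, is longer than C8-C6, 2.35 Å. On the other pairing, C9-C6 at the transition state of the methyl-bearing carbon at unsubstituted carbon path, 2.51 Å, is longer than C8-C4, 2.45 Å. As for progress along that path, at the transition state of the methyl-bearing carbon at unsubstituted carbon path, C9-C6 and C8-C4 are about equally far along.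

The methylene end C9 stands in both transition states, which lets us set them side by side: the charge on C9 at the transition state of the methyl-bearing carbon at substituted carbon path, -0.24 e, is more positive than that at the transition state of the methyl-bearing carbon at unsubstituted carbon path, -0.27 e.

Each path ends at its ring product, and the reaction energy in electronic energy between the separate, relaxed molecules of the two sides at ωB97M-V/def2-TZVP//B3LYP-D3(BJ)/def2-SVP in the gas phase on the methyl-bearing carbon at unsubstituted carbon path, -77.4 kcal/mol, and that on the methyl-bearing carbon at substituted carbon path, -78.4 kcal/mol, are about the same.

For the geometry's own level, the barrier in electronic energy above the separated molecules at B3LYP-D3(BJ)/def2-SVP in the gas phase on the methyl-bearing carbon at unsubstituted carbon path, 0.5 kcal/mol, and that on the methyl-bearing carbon at substituted carbon path, 0.1 kcal/mol, are about the same.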